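`COc1cc[c:3]([O:5]/[C:2](C)=[N:1]/C)cc1`

A benzene ring with a methoxy group, a methyl group on C2 and a methyl group on N1 sit at the reacting atoms of `COc1cc[c:3]([O:5]/[C:2](C)=[N:1]/C)cc1>>COc1cc[c:3]([N:1](C)[C:2](C)=[O:5])cc1`. The step drawn here, read from left to right, is a Chapman rearrangement.

What is the molecule on the left? It is an aryl imidate. O5 links the ring carbon C3 to C2, C2 carries a methyl group, and a double bond joins C2 to N1, which bears the other methyl group. The methoxy group stands para to C3.

What is the molecule on the right? It is an amide. N1 is bonded to three carbons: its methyl group, C2 and the ring carbon C3. C2 carries its methyl group and a double bond to O5.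

Which bonds are new and which are gone? C3-N1 forms and C3-O5 breaks. O5-C2 rises to a double bond, and C2-N1 drops to a single bond.

What surrounds the reacting atoms? C3 has two ring carbons as neighbours, each bearing one hydrogen. On the left, three bonds separate C3 from N1 along the chain through O5 and C2. On the right, O5 has C2 as its one partner.

Each reaction energy is taken between the reactant and the product, each at its lowest located minimum; one set of geometries, optimised at B3LYP-D3(BJ)/def2-SVP, serves both levels; the comparison is of electronic energies in the gas phase.

At B3LYP-D3(BJ)/def2-SVP this step's reaction energy is -22.2 kcal/mol; at B3LYP-D3(BJ)/def2-TZVP it is -21.2 kcal/mol: the reaction energy shifts by +1.0 kcal/mol.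

Within the class, over 151 counted steps, the same change of level shifts the reaction energy by +1.0 kcal/mol in the median, by +0.2 kcal/mol to +1.6 kcal/mol in eight of ten; this step, one of those counted, lies inside that span.

For a further step in this class, the class's rule gives that step's reaction energy at B3LYP-D3(BJ)/def2-TZVP as the one at B3LYP-D3(BJ)/def2-SVP plus 1.0 kcal/mol, give or take 0.8 kcal/mol, as far as that span reaches from the median; it is the shift's spread that the margin measures: how near either level comes to the true value is another matter.

Worked on this step, -22.2 kcal/mol plus 1.0 kcal/mol makes -21.2 kcal/mol: the value at B3LYP-D3(BJ)/def2-TZVP, to the tenth.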